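The first thought on seeing these two structures is a question: which ends must meet? The reaction as drawn is `CC(C)/[CH:1]=[S+:9]/[O-:7].c1csc([CH:3]=[CH2:5])c1>>CC(C)[C@H:1]1[S:9][O:7][C@@H:3](c2cccs2)[CH2:5]1`. The step drawn here, read from left to right, is a 1,3-dipolar cycloaddition of a sulfine (a thiocarbonyl oxide) to an alkene. Here partner A is `CC(C)/[CH:1]=[S+:9]/[O-:7]`, which bears C1, O7 and S9, and partner B is `[CH2:5]=[CH:3]c1cccs1`, which bears C3 and C5. In partner A, C1 carries the isopropyl group and is double-bonded to S9, and S9 bears O7. In partner B, C3 carries the thienyl ring and C5 is the terminal methylene. Two bonds form, C1-C5 and O7-C3, and a ring of five atoms closes: C1, S9, O7, C3 and C5.

Can these two bonds be told apart from the structures alone? The forecaster reasoned that C1 would be the electrophilic end of the dipole. It also reasoned that C5 would be the nucleophilic end of the alkene. The forecaster concluded that C1-C5 should be the better developed contact at the transition state. The forecaster argued that this bond would place positive character on C3 and that the thienyl ring would stabilize that character. It expected O7-C3 to stay the longer and weaker contact. The forecaster judged that the transition state would be central because one bond would be developed while the other would only be starting. The forecaster reasoned that the charge-stabilized character of the step should help the barrier.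

What has to be known before any of this can be tested? Four things are needed: the height of the climb, the two distances, and the position of the saddle point on the path. An energy means nothing until its reference is fixed. Barriers are counted from the complex of the two partners; unless something else is named they are given in electronic energy, in the gas phase, at ωB97M-V/def2-TZVP//B3LYP-D3(BJ)/def2-SVP.

How high is the climb, then? The calculation gives a 22.2 kcal/mol barrier in electronic energy above the complex of the two partners at ωB97M-V/def2-TZVP//B3LYP-D3(BJ)/def2-SVP in the gas phase. The blind forecast of 14.0 kcal/mol for the barrier in electronic energy above the complex of the two partners at ωB97M-V/def2-TZVP//B3LYP-D3(BJ)/def2-SVP in the gas phase came out 8.2 kcal/mol too low. And what lies beyond the summit? Next comes a reaction energy in electronic energy between the minima at the two ends of the path at ωB97M-V/def2-TZVP//B3LYP-D3(BJ)/def2-SVP in the gas phase that comes to -26.3 kcal/mol.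

Which pair of frontier orbitals has the narrower separation? The gap from the HOMO of partner A to the LUMO of partner B at B3LYP-D3(BJ)/def2-SVP, 5.4 eV, is larger than the gap from the HOMO of partner B to the LUMO of partner A at B3LYP-D3(BJ)/def2-SVP, 4.1 eV.

Where do the two contacts stand at the summit? The optimised structure has a C1-C5 distance of 2.11 Å at the transition state. The forecast of 2.20 Å for C1-C5 came out 0.09 Å too long, which counts as a hit. The oxygen contact needs its own check, and here the structure has an O7-C3 distance of 2.53 Å. The forecast of 2.60 Å for O7-C3 came out 0.07 Å too long, which counts as a hit. For scale, the path ends with a C1-C5 distance of 1.54 Å at the product end of the path and an O7-C3 distance of 1.44 Å.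

Distances are one measure, and the next measure needs a definition. Charges are IAO charges and bond orders are Wiberg bond orders in the IAO basis, at B3LYP-D3(BJ)/def2-SVP.

What happens to the bonds already present? As drawn, C1-S9 drops to a single bond and C5-C3 drops to a single bond. The saddle point carries a C1-S9 bond order of 1.27 at the transition state, a C5-C3 bond order of 1.46 and an S9-O7 bond order of 1.18.

Does the charge on the dipole's end atoms shift on the way up? The sulfine carbon shows a charge of -0.37 e on C1 at the reactant end of the path and then a charge of -0.28 e on C1 at the transition state. The oxygen shows a charge of -0.81 e on O7 at the reactant end of the path and then a charge of -0.76 e on O7 at the transition state.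

Is there any stop along the way? In the calculation, the path runs in one stage. And what of the sequence of the two new bonds? Along the path C1-C5 changes before O7-C3. The saddle point itself carries a C1-C5 bond order of 0.45 at the transition state and an O7-C3 bond order of 0.17. At the transition state, C1-C5 is further along than O7-C3.

One question remains: where on the path does this saddle point lie? Each new bond has to be set against its own whole change. For the carbon-carbon bond, C1-C5 stands at 45% of its change in bond order at the transition state. For the oxygen-carbon bond, O7-C3 stands at 18% of its change in bond order. On average the two forming bonds stand at 32% of their change in bond order. The blind forecast that the transition state would be central does not hold: this is an early transition state.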